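`O=c1o[cH:1][c:6](C(F)(F)F)[cH:3][cH:2]1.C1CC1[C:4]#[CH:9]>>O=C1O[C@@H:1]2[C:6](C(F)(F)F)=[CH:3][C@H:2]1[C:4](C1CC1)=[CH:9]2`

`O=c1o[cH:1][c:6](C(F)(F)F)[cH:3][cH:2]1.[CH:4]#[CH:9]>>O=C1O[C@@H:1]2[C:6](C(F)(F)F)=[CH:3][C@H:2]1[CH:4]=[CH:9]2`

Each of the two reactions drawn here, read from left to right, is a Diels-Alder reaction of a 2-pyrone with an alkyne.

The single change between the two structures lies on C4 of the alkyne: the cyclopropyl member carries a cyclopropyl ring there, and the hydrogen member carries a hydrogen atom. The alkyne is cyclopropylacetylene in the cyclopropyl member and acetylene in the hydrogen member, and C9 bears a hydrogen atom in both. The other reactant is the same molecule in both members, a six-membered lactone ring. Its ring oxygen is bonded to the carbonyl carbon and to C1, and the carbonyl carbon is bonded to C2. The remaining ring atoms run from C1 through C6 and C3 to C2, and these four carbons make up the diene. A trifluoromethyl group stands on C6, next to C1.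

In both members two bonds form, C2-C4 and C1-C9, and no bond breaks as drawn. C4-C9 is a triple bond in the alkyne and a double bond in the product. C2-C3 drops to a single bond, C6-C1 drops to a single bond, and C3-C6 rises to a double bond. The varied group thus stands directly on an atom that gains a bond. Each product is a bridged bicyclic lactone with C1 and C2 as bridgeheads, joined by three two-atom bridges: the ring oxygen with the carbonyl carbon, C6 with C3, and C4 with C9.

Every barrier below is an electronic energy at B3LYP-D3(BJ)/def2-SVP; no lower barrier is named where the two lie within 1.0 kcal/mol; for either member a barrier is the height above the separated molecules; one set of geometries, from the gas phase, serves both media.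

In the gas phase the calculation gives 15.8 kcal/mol for the cyclopropyl member and 18.4 kcal/mol for the hydrogen member: the two lie 2.6 kcal/mol apart, and the cyclopropyl member has the lower barrier.

In a conductor-like polarizable continuum model of toluene the barrier is 16.3 kcal/mol for the cyclopropyl member and 18.8 kcal/mol for the hydrogen member; between the two lies a gap of 2.5 kcal/mol, the cyclopropyl member being the lower.

Set against the gas phase, the conductor-like model of toluene moves the cyclopropyl member's barrier by +0.5 kcal/mol and the hydrogen member's by +0.4 kcal/mol; the gap between the two, counted as the hydrogen member's barrier less the cyclopropyl member's, changes from +2.6 kcal/mol to +2.5 kcal/mol, by 0.1 kcal/mol.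

Taking the counted pairs of the class together, 533 pairs of 315 reactions, a gap moves by 0.2 kcal/mol in the median where a barrier moves by 0.7 kcal/mol (sizes alone), and by 0.5 kcal/mol or less in eight pairs of ten; among the 344 pairs with a called gap in the gas phase the order is the same in the conductor-like model of toluene for 320, the other way round for none and too close to call for 24; this pair is one of those counted.

For a further pair of this class, carry the gap over from the gas phase to the conductor-like model of toluene unchanged and allow 0.5 kcal/mol, which covers eight cases of ten; a single barrier is another matter: its median move, 0.7 kcal/mol, is at least twice the gap's, 0.2 kcal/mol; how true the continuum model is lies outside these numbers.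

This pair's own move of the gap, 0.1 kcal/mol, lies within the 0.5 kcal/mol of eight in ten; the cyclopropyl member has the lower barrier in the gas phase and in the conductor-like model of toluene alike: the order holds.

How often such an estimate holds was counted on some computed cases of the class; for further cases it may hold less often.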